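`[H]/[N:4]=[CH:1]\C[CH:7]=[CH2:12].[NH2:8]/[CH:2]=[CH:3]/[CH3:9]`

Notes to self. Three bonds have to form: C1-C7, N4-H8 and C12-H9. Two have to break: H8-N8 and H9-C9. The step as a whole is `[H]/[N:4]=[CH:1]\C[CH:7]=[CH2:12].[NH2:8]/[CH:2]=[CH:3]/[CH3:9]>>[H]/[N:8]=[CH:2]/[CH:3]=[CH2:9].C1[CH:7]([CH3:12])[CH:1]1[NH2:4]`.

Reading the first molecule, `[H]/[N:4]=[CH:1]\C[CH:7]=[CH2:12]`: C1 carries N4 through a double bond, one methylene carbon links C1 to C7, and C7 is double-bonded to the end carbon C12. In the second molecule, `[CH3:9]/[CH:3]=[CH:2]/[NH2:8]`, N8 sits on C2, C2 is double-bonded to C3, and C9 is the methyl carbon on C3. H8 leaves N8 and lands on N4. H9 leaves C9 and lands on C12. C1-C7 forms, and with the methylene carbon between those two atoms a three-membered ring closes. C2-N8 rises to a double bond, and C3-C9 rises to a double bond. C2-C3, C1-N4 and C7-C12 each drop to a single bond. One molecule ends as `[H]/N=C/C=C`, the other as `[CH3:12][CH:7]1C[CH:1]1[NH2:4]`, the ring with an amino group on C1 and a methyl group on C7.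

The saddle point and the minima on both sides were optimised at B3LYP-D3(BJ)/def2-SVP. M06-2X/def2-TZVP and ωB97M-V/def2-TZVP are single points on those geometries. How high is this saddle point at each of the three levels? What reaction energy does each level give? And how far does each single point stand from the geometry's own level?

What follows is electronic energy at B3LYP-D3(BJ)/def2-SVP in the gas phase wherever nothing else is named, with each barrier counted from the separated molecules. For this step the calculation gives a 39.8 kcal/mol barrier in electronic energy above the separated molecules at B3LYP-D3(BJ)/def2-SVP in the gas phase. One single point comes to a 54.9 kcal/mol barrier in electronic energy above the separated molecules at M06-2X/def2-TZVP//B3LYP-D3(BJ)/def2-SVP in the gas phase. The remaining single point yields a 58.4 kcal/mol barrier in electronic energy above the separated molecules at ωB97M-V/def2-TZVP//B3LYP-D3(BJ)/def2-SVP in the gas phase.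

Now the reaction energies, taking the levels in the same sequence. The geometry's own level has a 6.8 kcal/mol reaction energy in electronic energy between the separate, relaxed molecules of the two sides at B3LYP-D3(BJ)/def2-SVP in the gas phase. The first single point has a 3.8 kcal/mol reaction energy in electronic energy between the separate, relaxed molecules of the two sides at M06-2X/def2-TZVP//B3LYP-D3(BJ)/def2-SVP in the gas phase. The second single point has a 5.1 kcal/mol reaction energy in electronic energy between the separate, relaxed molecules of the two sides at ωB97M-V/def2-TZVP//B3LYP-D3(BJ)/def2-SVP in the gas phase.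

Last, each single point set beside the geometry's own level, for the saddle point alone. For the first of them, set against B3LYP-D3(BJ)/def2-SVP, M06-2X/def2-TZVP//B3LYP-D3(BJ)/def2-SVP raises the barrier, counted from the separated molecules, by 15.1 kcal/mol, both in electronic energy in the gas phase. For the second, set against B3LYP-D3(BJ)/def2-SVP, ωB97M-V/def2-TZVP//B3LYP-D3(BJ)/def2-SVP raises the barrier, counted from the separated molecules, by 18.7 kcal/mol, both in electronic energy in the gas phase.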